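What can be read off before any energy is named? Take the drawing as it stands: `FC(F)(F)[C:5]([CH:9]=[CH2:6])=[CH2:4].c1cc(C[CH:7]=[O:8])ccn1>>FC(F)(F)[C:5]1=[CH:9][CH2:6][C@H:7](Cc2ccncc2)[O:8][CH2:4]1`. The trifluoromethyl group sits on C5, and C5 is bonded to the methylene end C4 and to C9, which in turn carries the methylene end C6. In the other molecule, C7 is the aldehyde carbon, doubly bonded to O8, and a methylene group links C7 to a pyridine ring. Two bonds form: C6-C7 and C4-O8. C9-C5 rises to a double bond. C6-C9 drops to a single bond, C5-C4 drops to a single bond, and C7-O8 drops to a single bond. The product is a ring of six atoms containing O8. As drawn, from left to right, this step is a hetero-Diels-Alder reaction of a diene with a heterodienophile.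

What has to be known next? How high is the barrier, and what exactly does that word mean for this one saddle point? Before any figure can be trusted, its terms must be stated. Energies are given in electronic energy at ωB97M-V/def2-TZVP//B3LYP-D3(BJ)/def2-SVP in the gas phase and a barrier is counted from the separated molecules, unless something else is named. The endo saddle point, where the reacting atoms form a ring of six atoms, carries a 21.3 kcal/mol barrier above the separated molecules, in electronic energy at ωB97M-V/def2-TZVP//B3LYP-D3(BJ)/def2-SVP in the gas phase.

What happens to that figure once the vibrations are counted? Zero-point energy brings a 23.6 kcal/mol barrier above the separated molecules, in electronic energy with zero-point energy at ωB97M-V/def2-TZVP//B3LYP-D3(BJ)/def2-SVP in the gas phase. And with enthalpy? The calculation has a 22.5 kcal/mol barrier above the separated molecules, in enthalpy at ωB97M-V/def2-TZVP//B3LYP-D3(BJ)/def2-SVP in the gas phase. Where does free energy place the same structure? It stands at a 38.0 kcal/mol barrier above the separated molecules, in free energy (harmonic, 1 atm) at ωB97M-V/def2-TZVP//B3LYP-D3(BJ)/def2-SVP in the gas phase.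

A sceptic asks next how the soft vibrations were handled. The treatment of low modes after Grimme gives each vibration an entropy between that of a harmonic oscillator and that of a free rotor, closer to the rotor the softer the vibration, while zero-point energy and enthalpy stay harmonic. That treatment yields a 38.6 kcal/mol barrier above the separated molecules, in free energy (low modes after Grimme, 1 atm) at ωB97M-V/def2-TZVP//B3LYP-D3(BJ)/def2-SVP in the gas phase.

And what does the standard state change? The harmonic treatment now comes to a 36.1 kcal/mol barrier above the separated molecules, in free energy (harmonic, 1 M) at ωB97M-V/def2-TZVP//B3LYP-D3(BJ)/def2-SVP in the gas phase. The Grimme treatment comes to a 36.7 kcal/mol barrier above the separated molecules, in free energy (low modes after Grimme, 1 M) at ωB97M-V/def2-TZVP//B3LYP-D3(BJ)/def2-SVP in the gas phase.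

How much rests on the method itself, if the structures stay untouched? With the saddle point and the minima on both sides kept as optimised at B3LYP-D3(BJ)/def2-SVP, the barrier in electronic energy above the separated molecules in the gas phase comes to 14.8 kcal/mol at B3LYP-D3(BJ)/def2-SVP, 24.0 kcal/mol at B3LYP/6-31G(d), 21.6 kcal/mol at M06-2X/def2-TZVP, 12.7 kcal/mol at PBE0-D3(BJ)/def2-SVP and 21.3 kcal/mol at ωB97M-V/def2-TZVP. What does each comparison with the level of the geometry come to? Set against B3LYP-D3(BJ)/def2-SVP, B3LYP/6-31G(d)//B3LYP-D3(BJ)/def2-SVP raises the barrier, counted from the separated molecules, by 9.2 kcal/mol; both barriers are in electronic energy in the gas phase. The next comparison runs the same way: set against B3LYP-D3(BJ)/def2-SVP, M06-2X/def2-TZVP//B3LYP-D3(BJ)/def2-SVP raises the barrier, counted from the separated molecules, by 6.8 kcal/mol; both barriers are in electronic energy in the gas phase. The remaining one completes the set: set against B3LYP-D3(BJ)/def2-SVP, PBE0-D3(BJ)/def2-SVP//B3LYP-D3(BJ)/def2-SVP lowers the barrier, counted from the separated molecules, by 2.1 kcal/mol; both barriers are in electronic energy in the gas phase.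

And what of the surrounding medium? Going from the gas phase to a conductor-like polarizable continuum model of acetonitrile at B3LYP-D3(BJ)/def2-SVP, in electronic energy, raises the barrier, counted from the separated molecules, by 1.7 kcal/mol. The second model of that solvent needs its own check: going from the gas phase to the SMD (solvation model based on density) continuum model of acetonitrile at B3LYP-D3(BJ)/def2-SVP, in electronic energy, raises the barrier, counted from the separated molecules, by 1.3 kcal/mol. Two media remain. Going from the gas phase to a conductor-like polarizable continuum model of toluene at B3LYP-D3(BJ)/def2-SVP, in electronic energy, moves the barrier, counted from the separated molecules, by 0.9 kcal/mol: the two values count as about the same. Going from the gas phase to the SMD (solvation model based on density) continuum model of toluene at B3LYP-D3(BJ)/def2-SVP, in electronic energy, raises the barrier, counted from the separated molecules, by 1.1 kcal/mol.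

Where does the step lead? The step has a reaction energy of -25.5 kcal/mol between the minima at the two ends of the path, in electronic energy at ωB97M-V/def2-TZVP//B3LYP-D3(BJ)/def2-SVP in the gas phase. The path also has a reaction energy of -23.2 kcal/mol between the minima at the two ends of the path, in electronic energy at B3LYP-D3(BJ)/def2-SVP in the gas phase.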